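`C[C:7](C)=[N+:6](C1CC1)[B-:2](F)(F)[CH2:9][CH:1]=[CH2:5]`

The bonds to be made and broken, C5-C7 and C9-B2, stand in this drawing: `C[C:7](C)=[N+:6](C1CC1)[B-:2](F)(F)[CH2:9][CH:1]=[CH2:5]>>C[C:7](C)([CH2:5][CH:1]=[CH2:9])[N:6](C1CC1)[B:2](F)F`.

As drawn, from left to right, this step is a transfer of the allyl group from boron to the imine carbon within the adduct of an allylborane with an imine, over a ring of six, giving an aminoborane.

What does the adduct hold at its reacting atoms? B2 carries a formal negative charge and is bonded to two fluorines, to N6 and to C9. N6 carries a formal positive charge, a cyclopropyl group and a double bond to C7, and C7 bears two methyl groups. The allyl chain runs from the methylene carbon C9 through C1 to the terminal methylene carbon C5, with the double bond between C1 and C5.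

Which bond is made and which is broken? C5-C7 is the new bond, and C9-B2 is lost.

What happens to the drawn double bonds? C5-C1 drops to a single bond, C1-C9 rises to a double bond, and N6-C7 drops to a single bond.

What does the aminoborane hold? N6 and B2 carry no formal charge, and the allyl group is bonded to C7 through C5, with C9 as its terminal methylene carbon.

What shape do the reacting atoms take at the saddle point? Their ring there is a chair.

Every structure stays as optimised in the gas phase; a solvent model changes the energy alone; all barriers rest on electronic energies from B3LYP-D3(BJ)/def2-SVP; barriers are heights above the reactant at its lowest located minimum.

The barrier of this step is 10.0 kcal/mol in the gas phase, 11.6 kcal/mol in a conductor-like polarizable continuum model of toluene: the change of medium shifts the barrier by +1.6 kcal/mol.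

Across the 81 steps counted in this class, the shift of the barrier has +1.2 kcal/mol as its median and +0.5 kcal/mol to +1.8 kcal/mol as the span of eight in ten; this step is one of the counted; it lies within that span.

Turning to a further step of this class, add 1.2 kcal/mol to the value in the gas phase, and the result estimates that step's barrier in the conductor-like model of toluene; the margin that goes with the estimate is 0.7 kcal/mol (so far does the span reach from its median); the margin is as wide as the shift scatters in the class and says nothing of a model's accuracy; with 0.7 kcal/mol of margin on 1.2 kcal/mol, eight cases of ten share the sign of the shift, while its size runs from +0.5 kcal/mol to +1.8 kcal/mol.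

For the step at hand, 10.0 kcal/mol plus 1.2 kcal/mol gives 11.2 kcal/mol; in the conductor-like model of toluene the calculation finds 11.6 kcal/mol, and that leaves 0.4 kcal/mol, inside the margin; the barrier in the gas phase, left as it is, lies 1.6 kcal/mol from the value computed in the conductor-like model of toluene.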